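`FC(F)/[N:5]=[CH:4]/[C:1](C(F)(F)F)=[N+:2]=[N-:9]`

We begin with what sits where. A difluoromethyl group sits on the imine nitrogen N5, C4 next to it carries a hydrogen, and C1 carries a trifluoromethyl group as well as the diazo unit N2 and N9. Let us write the step out: `FC(F)/[N:5]=[CH:4]/[C:1](C(F)(F)F)=[N+:2]=[N-:9]>>FC(F)[n:5]1[n:9][n:2][c:1](C(F)(F)F)[cH:4]1`. As drawn, from left to right, this step is a ring closure of an alpha-diazoimine to a 1,2,3-triazole. On the board the N5-N9 bond forms, between the two ends of the chain N5, C4, C1, N2, N9. The product is a five-membered ring.

How high is the climb? One would expect the chain to need a cisoid arrangement about the C4-C1 bond for N5 and N9 to approach, at a small cost. The forecaster reasoned that the difluoromethyl group makes N5 a weaker nucleophile. It reasoned that the trifluoromethyl group stabilizes the diazo reactant. The forecaster expected both effects to add to the barrier. The forecaster judged that closures of this kind should be intrinsically easy. Over the whole step, the closure should run downhill from a high-energy diazo compound to the triazole. The two fluorinated groups should temper that gain slightly by stabilizing the open form.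

We fix our terms first: the level is ωB97M-V/def2-TZVP//B3LYP-D3(BJ)/def2-SVP in the gas phase, the energies are given in electronic energy and a barrier is counted from the reactant at its lowest located minimum, unless something else is named. For the saddle point the calculation gives a barrier that comes to 10.2 kcal/mol above the reactant at its lowest located minimum, in electronic energy at ωB97M-V/def2-TZVP//B3LYP-D3(BJ)/def2-SVP in the gas phase. The blind forecast of 14.0 kcal/mol for the barrier in electronic energy above the reactant at its lowest located minimum at ωB97M-V/def2-TZVP//B3LYP-D3(BJ)/def2-SVP in the gas phase came out 3.8 kcal/mol too high.

Now we walk through the kinds of energy. Zero-point energy brings us to a barrier that comes to 10.0 kcal/mol above the reactant at its lowest located minimum, in electronic energy with zero-point energy at ωB97M-V/def2-TZVP//B3LYP-D3(BJ)/def2-SVP in the gas phase. Enthalpy gives a barrier that comes to 9.4 kcal/mol above the reactant at its lowest located minimum, in enthalpy at ωB97M-V/def2-TZVP//B3LYP-D3(BJ)/def2-SVP in the gas phase. Free energy stands at a barrier that comes to 10.7 kcal/mol above the reactant at its lowest located minimum, in free energy (harmonic, 1 atm) at ωB97M-V/def2-TZVP//B3LYP-D3(BJ)/def2-SVP in the gas phase. Treating the low modes separately, we write a barrier that comes to 10.6 kcal/mol above the reactant at its lowest located minimum, in free energy (low modes after Grimme, 1 atm) at ωB97M-V/def2-TZVP//B3LYP-D3(BJ)/def2-SVP in the gas phase.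

The standard state comes next. A standard state fixes the reference at which a free energy is quoted, and for dissolved species that reference is unit molarity. On that footing we have a barrier that comes to 10.7 kcal/mol above the reactant at its lowest located minimum, in free energy (harmonic, 1 M) at ωB97M-V/def2-TZVP//B3LYP-D3(BJ)/def2-SVP in the gas phase. Its low-mode counterpart is a barrier that comes to 10.6 kcal/mol above the reactant at its lowest located minimum, in free energy (low modes after Grimme, 1 M) at ωB97M-V/def2-TZVP//B3LYP-D3(BJ)/def2-SVP in the gas phase.

From where do we count? Everything so far starts at the reactant in its lowest minimum. The minimum at the reactant end of the path is a starting point of its own. Our second count gives a barrier that comes to 10.2 kcal/mol above the minimum at the reactant end of the path, in electronic energy at ωB97M-V/def2-TZVP//B3LYP-D3(BJ)/def2-SVP in the gas phase.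

That leaves where the step leads. On the step as a whole, the blind forecast of -29.0 kcal/mol for the reaction energy in electronic energy between the reactant and the product, each at its lowest located minimum at ωB97M-V/def2-TZVP//B3LYP-D3(BJ)/def2-SVP in the gas phase came out 9.3 kcal/mol too low. The closure has a -19.7 kcal/mol reaction energy between the reactant and the product, each at its lowest located minimum, in electronic energy at ωB97M-V/def2-TZVP//B3LYP-D3(BJ)/def2-SVP in the gas phase. The path shows a -19.7 kcal/mol reaction energy between the minima at the two ends of the path, in electronic energy at ωB97M-V/def2-TZVP//B3LYP-D3(BJ)/def2-SVP in the gas phase. The path also carries a -16.1 kcal/mol reaction energy between the minima at the two ends of the path, in electronic energy at B3LYP-D3(BJ)/def2-SVP in the gas phase.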